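In the reaction `C(Nc1c(C)cn(c(n1)=O)[C@@H]1O[C@H](CO)SC1)(=O)c1ccc(-[c:7]2[n:3][n:10][c:4](C)[n:9][n:8]2)cc1.[CH:5]1CC[CH:2]=1>>c1c(C(=O)Nc2nc(=O)n(cc2C)[C@H]2CS[C@H](O2)CO)ccc([C@:7]23[C@@H:2]4[C@@H:5](CC4)[C@:4](C)([N:10]=[N:3]2)[N:9]=[N:8]3)c1`, which of the new bonds, C7-C2 or C4-C5, is the shorter at the transition state? The drawing shows a cycloaddition of an alkene to a tetrazine, as far as the bicycle that still holds nitrogen. The tetrazine ring of the substrate has six members, two carbons and four nitrogens. The cyclobutene has a four-membered ring with one carbon-carbon double bond. C7 and C4 are the two carbons of the tetrazine ring, with N8, N9, N10 and N3 as its nitrogens. C7 bears the aryl ring that leads through an amide group to the rest of the substrate, and C4 bears a methyl group. C2 and C5 are the alkene carbons, and each bears one hydrogen. In the product C7-C2 is a new bond, and C4-C5 is a new bond. There C2-C5 becomes single, N9-N8 becomes double, and N3-N10 turns into a double bond.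

C7 and C4 carry different groups, which opens several questions. Do the two new bonds differ in length? How far has each bond changed at the transition state, and do the two carbons of the tetrazine ring differ in this? Which partner gives electrons? How high is the barrier, and what is the reaction energy? A neural network potential named OrbMol v2 gave both energies and geometries. The potential approximates ωB97M-V with def2-TZVPD. Energies and geometries both carry a correction from a small network taught on similar steps at the potential's target DFT level.

Throughout, GFN2-xTB gave charges and Wiberg bond orders. Between the carbons that bond, C4-C5 in the transition state, 2.12 Å, is shorter than C7-C2, 2.17 Å. The forming bonds appear as C7-C2 with a bond order of 0.28 at the saddle and C4-C5 with a bond order of 0.32. The alkene bond of the cyclobutene appears as C2-C5 with a bond order of 1.51. The bonds of C7 to its ring nitrogens appear as N8-C7 with a bond order of 1.24 and C7-N3 with a bond order of 1.22. Those of C4 appear as C4-N9 with a bond order of 1.23 and C4-N10 with a bond order of 1.22. The nitrogen pairs of the ring appear as N9-N8 with a bond order of 1.54 and N3-N10 with a bond order of 1.55.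

As for the electrons, the cyclobutene has given up electron density at the saddle point, and the substrate has taken up electron density at the saddle point.

The energies remain. Here, gas-phase electronic energy is meant, counted from the separate molecules. For this step the computation gives a barrier of 8.4 kcal/mol. The bicycle that holds nitrogen comes with a reaction energy of -29.8 kcal/mol between the isolated, relaxed molecules of the two sides. One initial conformer stands behind the barrier.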